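The tert-butyl member is drawn as `CC[O:4][C:2]1(CC(C)(C)C)[N:5]=[N:7]1>>CC[O:4][C:2]CC(C)(C)C.[N:5]#[N:7]`, and the tert-butoxy member as `CC[O:4][C:2]1(COC(C)(C)C)[N:5]=[N:7]1>>CC[O:4][C:2]COC(C)(C)C.[N:5]#[N:7]`.

Taken from left to right as drawn, each of the two reactions is a loss of dinitrogen from a diazirine to a carbene.

The one change between the two structures is the group on the methylene carbon bonded to C2: a tert-butyl group in the tert-butyl member, and a tert-butoxy group, attached through its oxygen atom, in the tert-butoxy member. On the left-hand side of each reaction stands a single neutral molecule with a three-membered ring of C2, N5 and N7; C2 also bears O4 of an ethoxy group and the methylene carbon. On the right-hand side stand two molecules: dinitrogen, made up of N5 and N7, and the carbene, in which C2 is bonded to O4 and the methylene carbon. In both members two bonds break, C2-N5 and C2-N7, and the ring is gone. N5 and N7 are joined by a double bond on the left-hand side and by a triple bond on the right-hand side; no bond appears between atoms that were unconnected. On both sides the changed group stands on the methylene carbon, with that one carbon atom between it and C2.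

Reactants and products keep the structures optimised at B3LYP-D3(BJ)/def2-SVP, at whichever level their energy is computed; lower means more negative or less positive, and a lower member is named only where the two differ by more than 1.0 kcal/mol; either member's reaction energy is a difference between the separate, relaxed molecules of the two sides: right-hand side less left-hand side; gas phase and electronic energy are common to the four reaction energies.

The reaction energies at B3LYP-D3(BJ)/def2-SVP are 3.9 kcal/mol (the tert-butyl member) and 3.9 kcal/mol (the tert-butoxy member): to the tenth the two values agree, too close to call.

The tert-butyl member has a reaction energy of -2.6 kcal/mol at ωB97M-V/def2-TZVP, the tert-butoxy member one of -1.2 kcal/mol; the tert-butyl member's reaction energy is the lower of the two, by 1.4 kcal/mol.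

Run the tert-butoxy member's reaction forwards and the tert-butyl member's backwards, on paper: the energy of that exchange is the tert-butoxy member's reaction energy less the tert-butyl member's.

Between B3LYP-D3(BJ)/def2-SVP and ωB97M-V/def2-TZVP the shifts in reaction energy are -6.5 kcal/mol for the tert-butyl member, -5.1 kcal/mol for the tert-butoxy member; with its sign, the difference is 0.0 kcal/mol before and +1.4 kcal/mol after the change, 1.4 kcal/mol apart.

From 78 reactions of this class 102 pairs were formed and counted: the median shift of a reaction energy is 6.2 kcal/mol in size, the median change of a difference 0.4 kcal/mol; eight in ten differences change by 0.9 kcal/mol or less; a lower member is named at B3LYP-D3(BJ)/def2-SVP in 64 pairs; at ωB97M-V/def2-TZVP that member stays lower in 55, gives way in none, and the call is too close in 9; this pair is one of the pairs counted for the class.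

In the case of one more pair from this class, no correction is applied: the difference at B3LYP-D3(BJ)/def2-SVP is taken over at ωB97M-V/def2-TZVP, and eight times out of ten that misses by 0.9 kcal/mol or less; the ranking is kept in 55 of 64 ranked pairs; a difference changes by 0.4 kcal/mol in the median, a reaction energy on its own shifts by 6.2 kcal/mol: at least twice as much; the counts compare one setting with the other and give no verdict on either level.

This pair's own difference changes by 1.4 kcal/mol between the two settings, outside the rule's 0.9 kcal/mol; and a ranking is possible at ωB97M-V/def2-TZVP (the tert-butyl member lower) but not at B3LYP-D3(BJ)/def2-SVP.

How often such an estimate holds was counted on some computed cases of the class; for further cases it may hold less often.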